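At the reactant end of the path stand two separate molecules, the azine `Cc1nccnn1` and the alkene `C=C[Se]C`, and the step as drawn reads `C[c:1]1[n:8][cH:3][cH:2][n:4][n:11]1.C[Se][CH:7]=[CH2:5]>>C[Se][C@@H:7]1[C@:1]2(C)[N:8]=[CH:3][C@@H:2]([N:4]=[N:11]2)[CH2:5]1`. As drawn, from left to right, this step is a Diels-Alder reaction of an azine with an alkene. The azine is a six-membered ring of three nitrogen atoms and three carbon atoms, and one of the carbon atoms carries a methyl group. The alkene is a two-carbon unit with a methylseleno group on one end. Around the ring the labels run C1, N8, C3, C2, N4, N11 and back to C1. The methyl group stands on C1, and C2 and C3 each carry a hydrogen atom. In the alkene, C7 bears the selenium atom and C5 is the methylene end. The product shows what has to happen. Two bonds form, C1-C7 and C2-C5. C1 and C2 stand opposite each other in the ring, so the alkene spans the ring from one to the other. The result is a bicycle with C1 and C2 as bridgeheads, joined by three bridges of two atoms each: N8 with C3, N11 with N4, and C7 with C5. C7-C5 drops to a single bond. The product is drawn with double bonds at N11-N4 and N8-C3 and with single bonds at C1-N11, N4-C2, C1-N8 and C3-C2. All three nitrogen atoms stay in the molecule, and the selenium atom stays on C7. C1 ends with four bonds to atoms other than hydrogen: the methyl carbon, N8, N11 and C7. Three questions stay open. Where on the path does the transition state lie? How high is the barrier? How many stages does the path have? Unless something else is named, an energy here is an electronic energy at B3LYP-D3(BJ)/def2-SVP in the gas phase, and a barrier is counted from the complex of the two partners. By bond order is meant the Wiberg bond order in the IAO basis, by charge the IAO charge. The atoms to watch are the two pairs that must bond, C1 with C7 and C2 with C5. At 1% of the stretch of the path in which the bonds change the electronic energy at B3LYP-D3(BJ)/def2-SVP in the gas phase is 10.3 kcal/mol above the complex of the two partners, with C1-C7 at 2.74 Å (bond order 0.04), C2-C5 at 2.55 Å (0.06). Next in view is the transition state itself. The transition state lies at 49% of the stretch of the path in which the bonds change. The same two pairs of atoms are the ones to read at that point. At 49% of the stretch of the path in which the bonds change the electronic energy at B3LYP-D3(BJ)/def2-SVP in the gas phase is 25.2 kcal/mol above the complex of the two partners, with C1-C7 at 2.31 Å (bond order 0.31), C2-C5 at 2.00 Å (0.48). Judged by how far the bond changes have come, the transition state is central. The height of this saddle point comes as a barrier of 25.2 kcal/mol in electronic energy above the complex of the two partners at B3LYP-D3(BJ)/def2-SVP in the gas phase. Beside it stands a barrier of 27.7 kcal/mol in electronic energy above the complex of the two partners at ωB97M-V/def2-TZVP//B3LYP-D3(BJ)/def2-SVP in the gas phase. And the number of stages? The path has a single stage. The last point to look at lies at the close of the stretch in which the bonds change, with the same two pairs of atoms in view. At 99% of the stretch of the path in which the bonds change the electronic energy at B3LYP-D3(BJ)/def2-SVP in the gas phase is 0.4 kcal/mol below the complex of the two partners, with C1-C7 at 1.74 Å (bond order 0.85), C2-C5 at 1.58 Å (0.93). The point at 99% of that stretch is not the path's end: its energy stands 6.0 kcal/mol above the minimum at the product end of the path. The calculation gives a reaction energy in electronic energy between the minima at the two ends of the path at B3LYP-D3(BJ)/def2-SVP in the gas phase that comes to -6.4 kcal/mol. This step's reaction energy is better taken from ωB97M-V/def2-TZVP, which on the same geometries gives -12.4 kcal/mol.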